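`C[C:7]1=[CH:3][CH2:9][S:2](=O)(=O)[CH2:5][CH:8]=[C:4]1Br`

Two methylene carbons, C9 and C5, sit on the sulfur S2 of a seven-membered ring, and S2 carries two oxygens. Beside C9 stands C3, a ring carbon with one hydrogen, double-bonded to C7, which bears the methyl group. Beside C5 stands C8, also with one hydrogen, double-bonded to C4, which bears the bromine. A single bond joins C4 and C7. As drawn, the step is `C[C:7]1=[CH:3][CH2:9][S:2](=O)(=O)[CH2:5][CH:8]=[C:4]1Br>>C/[C:7]([CH:3]=[CH2:9])=[C:4](\Br)[CH:8]=[CH2:5].O=[S:2]=O`.

As drawn, from left to right, this step is a cheletropic loss of sulfur dioxide from a 2,7-dihydrothiepine 1,1-dioxide to a hexa-1,3,5-triene whose middle double bond is cis along the chain. In the triene that forms, the chain runs cis through the middle double bond, so the two other groups on that bond, one of them a methyl group, stand cis to each other; whether the bond is labelled E or Z depends only on the priority ranks of its groups.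

Two bonds break, C9-S2 and C5-S2, and S2 leaves with its two oxygens as sulfur dioxide. The ring is gone, and an open chain of six carbons is left. C9-C3 rises to a double bond, and C8-C5 rises to a double bond, which makes C9 and C5 the two methylene ends of the chain. C7-C4 rises to a double bond between the methyl-bearing and the bromine-bearing carbon. C3-C7 drops to a single bond, and C4-C8 drops to a single bond.

Barriers from the reactant at its lowest located minimum, in electronic energy, in the gas phase, on geometries optimised at B3LYP-D3(BJ)/def2-SVP. This step's barrier reads 21.8 kcal/mol at B3LYP-D3(BJ)/def2-SVP and 38.7 kcal/mol at ωB97M-V/def2-TZVP, a move by +16.9 kcal/mol. The moves of 137 steps computed alike in its class have the median +16.9 kcal/mol; the middle eight tenths reach from +16.2 kcal/mol to +17.3 kcal/mol: this step lies inside that span. The class's median added to the barrier at B3LYP-D3(BJ)/def2-SVP estimates the barrier at ωB97M-V/def2-TZVP for a next step computed alike, 0.7 kcal/mol being the allowance: eight of ten or more of the counted steps lay inside. By themselves this step's two barriers differ by 16.9 kcal/mol; after the median is added the sum, 38.7 kcal/mol, stands 0.0 kcal/mol away, within the allowance. This step is itself among the 137 steps counted.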